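Question: in `C[C@H]1[C@H:9](C)[NH+:4]1[O-:1]>>CC([CH2:9]C)[N:4]=[O:1]`, of the ring bond between nitrogen and the methyl-bearing ring carbon, the bond from nitrogen to its hydrogen, and the new bond from that carbon to the hydrogen, which bond has come furthest at the transition state?

Answer: As drawn, the reactant `C[C@H]1[C@H:9](C)[NH+:4]1[O-:1]` is a three-membered ring of one nitrogen and two methyl-bearing carbons, the nitrogen holding a hydrogen and an oxide oxygen. The product `CC([CH2:9]C)[N:4]=[O:1]` is an open chain with a nitroso group. C9-H4 forms, while N4-H4 and C9-N4 break.

Bond by bond, the Wiberg order (IAO basis, at B3LYP-D3(BJ)/def2-SVP) at the reactant end of the path, then at the transition state, then at the product end: C9-H4 0.00, 0.26, 0.95; N4-H4 0.86, 0.61, 0.00; C9-N4 0.87, 0.33, 0.01; N4-O1 1.17, 1.59, 1.93.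

C9-N4 is a ring bond of the reactant and C9-H4 joins the migrating hydrogen to the ring carbon; in the calculation, among the bonds that form or break the one furthest along at the transition state is C9-N4, which breaks, at 63% of its change in bond order; the one least far along is C9-H4, which forms, at 27%.

The IAO charges on the named atoms, at B3LYP-D3(BJ)/def2-SVP, in e, again at the reactant end of the path, the transition state and the product end: O1 -0.63, -0.34, -0.24; N4 0.15, 0.07, 0.07; H4 0.24, 0.17, 0.12; C9 -0.04, -0.18, -0.22.

C9 is the ring carbon that bears a methyl group and becomes the methylene carbon of the open chain, and on the way to the transition state C9 has become more negative by 0.14 e: the largest such shift among the named atoms. O1 is the oxide oxygen on nitrogen, drawn with a negative formal charge in the reactant and as the neutral end of the nitroso group in the product; the computed charges show that on the way to the transition state O1 has become more positive by 0.29 e: the largest such shift among the named atoms. By the transition state the larger part of the shift in charge on the named atoms has taken place. Added up over the changing bonds that end at one atom, the Wiberg orders at the reactant end of the path, at the transition state and at the product end come to: C9 (C9-H4 and C9-N4): 0.87, 0.59, 0.96, lowest at the transition state.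

For the hydrogen crossing from nitrogen to carbon while the ring opens, the calculation gives a 25.3 kcal/mol barrier in electronic energy above the minimum at the reactant end of the path at ωB97M-V/def2-TZVP//B3LYP-D3(BJ)/def2-SVP in the gas phase.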